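The bonds that have to be made and broken carry the atom labels of the reaction `[CH:9]#[N+:8][O-:1].COC(=O)[C:5]#[C:2]c1ccccc1>>COC(=O)[c:5]1[cH:9][n:8][o:1][c:2]1-c1ccccc1`. The step drawn here, read from left to right, is a 1,3-dipolar cycloaddition of a nitrile oxide to an alkyne. Two bonds form, C9-C5 and O1-C2, and as drawn none breaks outright. The left side holds two molecules. One is the parent nitrile oxide, a chain of three heavy atoms in which C9 carries a single hydrogen and is triply bonded to N8, N8 bears a formal positive charge, and O1, bonded to N8, bears a formal negative charge. The other is methyl phenylpropiolate, an alkyne whose triple bond joins C5 to C2; C5 carries the methyl ester group through its carbonyl carbon, and C2 carries the phenyl ring. The right side holds one molecule, an isoxazole, whose ring of five atoms runs from O1 to N8, C9, C5 and C2 and closes on O1. The new bond C9-C5 joins the hydrogen-bearing carbon of the nitrile oxide to the ester-bearing carbon of the alkyne, and the new bond O1-C2 joins the oxygen to the phenyl-bearing carbon. In a Kekulé drawing of the ring, C9-N8 drops to a double bond and C5-C2 drops to a double bond. The product is drawn neutral at N8 and O1, with the formal charges of the nitrile oxide gone. The comparison is of electronic energies in the gas phase; both levels are run on one set of geometries, from B3LYP-D3(BJ)/def2-SVP; each reaction energy is taken between the separate, relaxed molecules of the two sides. For this step the calculation gives a reaction energy of -86.9 kcal/mol at B3LYP-D3(BJ)/def2-SVP and of -88.6 kcal/mol at ωB97M-V/def2-TZVP: a shift of -1.7 kcal/mol. Within the class, over 231 counted steps, shifts run from -4.5 kcal/mol to -2.6 kcal/mol in eight cases of ten, with a median of -3.5 kcal/mol; this step, one of those counted, lies over that span. Given a further step of the class, take 3.5 kcal/mol off the value at B3LYP-D3(BJ)/def2-SVP, and the result estimates that step's reaction energy at ωB97M-V/def2-TZVP, allowing 1.0 kcal/mol (how far that span reaches from its median); such a margin covers the move from one level to the other and says nothing of the error left at the second. Worked on this step, -86.9 kcal/mol less 3.5 kcal/mol makes -90.4 kcal/mol; at ωB97M-V/def2-TZVP the calculation gives -88.6 kcal/mol; the difference, 1.8 kcal/mol, is outside the margin.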